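Bonds to track in `N#C[C@@H:1]1[C:9](=O)[CH:2]=[C:6]1Br>>N#C/[CH:1]=[C:6](\Br)[CH:2]=[C:9]=O`: C9-C1 breaks, C9-C2 rises to a double bond, C6-C1 rises to a double bond, and C2-C6 drops to a single bond. Nothing new joins two atoms that were apart in the reactant, so the whole change is one connection lost and three bond orders shifted. The atoms are the same on both sides: one molecule in, one molecule out, an isomerisation.

Now the reactant, atom by atom. It has a four-membered ring of carbons, running C1, C9, C2, C6 and back to C1. C9 is the carbonyl carbon, with single bonds to C1 and C2 and a double bond to oxygen. C1 carries a hydrogen and the cyano group, and it is the one stereocentre. C2 carries a hydrogen. C6 carries the bromine. The ring double bond is C2-C6, so the reactant is a cyclobutenone.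

Now the product. Once C9-C1 breaks, the ring is gone and an open chain remains: C1, C6, C2, C9, then the oxygen. C9 holds two double bonds in the product, one to C2 and one to oxygen. That end of the chain is a ketene. C1 has a double bond to C6 in the product and still carries its hydrogen and the cyano group. Its stereocentre is gone, and the alkene at that end is drawn with a defined geometry. The cyano group and the carbon-bromine bond stay as drawn on both sides.

What does opening this ring cost?

No structure was relaxed in a solvent: each number there rests on single points at the gas-phase geometries and is set against the gas phase; energies are electronic, at B3LYP-D3(BJ)/def2-SVP, the barrier counted from the minimum at the reactant end of the path; 0.5 kcal/mol or less counts as about the same. The calculation gives the ring opening a barrier of 16.1 kcal/mol in the gas phase. The conductor-like model raises the barrier by 0.4 kcal/mol in acetonitrile and raises it by 0.3 kcal/mol in toluene: both count as about the same as in the gas phase. SMD raises the barrier by 0.9 kcal/mol in acetonitrile and raises it by 0.9 kcal/mol in toluene. For toluene SMD leaves the barrier 0.6 kcal/mol above the conductor-like model's, the larger of the two gaps between the models. By charge is meant the IAO charge. The labelled atoms are the four ring carbons of the reactant as drawn, C1, C2, C6 and C9, and the bonds that change at them are C9-C1, C9-C2, C6-C1 and C2-C6. At the transition state the labelled atoms bear 0.19 e more charge, signs aside, than at the reactant end of the path. Of every 100 steps computed alike whose labelled atoms bear over 0.10 e more charge, signs aside, at the transition state, acetonitrile in the conductor-like model lowers the barrier in 64, leaves it about the same in 20 and raises it in 16: this step is one of the 20 with about the same barrier; in SMD acetonitrile raises this step's barrier.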